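The question: what is "the barrier" of the ring-forming addition of `[CH2:7]=[S+:1][O-:5]` to `[CH2:4]=[CH:3]C(=O)OC`, and how far does its value depend on the way it is computed?

The new bonds are C7-C4 and O5-C3. C7 is the methylene end of the first molecule and O5 is its oxygen; C4 is the methylene end of the second molecule and C3 is the carbon that bears the ester group. C7-S1 drops to a single bond, and C4-C3 drops to a single bond. The product `COC(=O)[C@@H:3]1[CH2:4][CH2:7][S:1][O:5]1` is a ring of five atoms: C3, O5, S1, C7 and C4. At the transition state the reacting atoms form a ring of five atoms, and its shape is endo, with the ester carbonyl group s-cis to the reacting C4-C3 double bond.

Three things are open. How high does this saddle point lie? How far does that figure move when the energy is recomputed on the same structures at other levels? And how far does it move when a continuum solvent enters?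

What follows is electronic energy at ωB97M-V/def2-TZVP on geometries from B3LYP-D3(BJ)/def2-SVP in the gas phase wherever nothing else is named, with each barrier counted from the separated molecules. The step from the two molecules to the ring has a barrier of 15.2 kcal/mol in electronic energy above the separated molecules at ωB97M-V/def2-TZVP//B3LYP-D3(BJ)/def2-SVP in the gas phase.

The same structures can be taken to other levels. With the saddle point and the minima on both sides kept as optimised at B3LYP-D3(BJ)/def2-SVP, the barrier in electronic energy above the separated molecules in the gas phase comes to 3.7 kcal/mol at B3LYP-D3(BJ)/def2-SVP, 6.9 kcal/mol at M06-2X/6-31G(d), 3.0 kcal/mol at PBE0-D3(BJ)/def2-SVP and 15.2 kcal/mol at ωB97M-V/def2-TZVP. Each of the other levels can also be set against the one that produced the geometries. For this addition, in electronic energy in the gas phase, the change from B3LYP-D3(BJ)/def2-SVP to M06-2X/6-31G(d)//B3LYP-D3(BJ)/def2-SVP raises the barrier, counted from the separated molecules, by 3.2 kcal/mol. For the same saddle point, in electronic energy in the gas phase, the change from B3LYP-D3(BJ)/def2-SVP to PBE0-D3(BJ)/def2-SVP//B3LYP-D3(BJ)/def2-SVP moves the barrier, counted from the separated molecules, by 0.7 kcal/mol, which counts as about the same.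

Four settings remain for the solvent question: two solvents, each with two continuum models. The first setting is this: going from the gas phase to a conductor-like polarizable continuum model of acetonitrile at B3LYP-D3(BJ)/def2-SVP, in electronic energy, raises the barrier, counted from the separated molecules, by 1.2 kcal/mol. The second keeps the solvent and swaps the model: going from the gas phase to the SMD (solvation model based on density) continuum model of acetonitrile at B3LYP-D3(BJ)/def2-SVP, in electronic energy, moves the barrier, counted from the separated molecules, by 0.3 kcal/mol, which counts as about the same. With the other solvent, going from the gas phase to a conductor-like polarizable continuum model of toluene at B3LYP-D3(BJ)/def2-SVP, in electronic energy, moves the barrier, counted from the separated molecules, by 0.7 kcal/mol, which counts as about the same. The final setting keeps that solvent and swaps the model once again: going from the gas phase to the SMD (solvation model based on density) continuum model of toluene at B3LYP-D3(BJ)/def2-SVP, in electronic energy, moves the barrier, counted from the separated molecules, by 0.3 kcal/mol, which counts as about the same.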